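I read the drawing: `O=C(Nc1cc2c(n(C)c(=O)o2)cc1)CC[N:7](C)Cc1ccccc1.C=C[CH2:2][Br:1]>>C=C[CH2:2][N@+:7](C)(CCC(=O)Nc1ccc2c(c1)oc(=O)n2C)Cc1ccccc1.[Br-:1]`. N7 is a neutral amine nitrogen. It carries a methyl group, a benzyl group and a chain of two methylene groups that ends at an amide carbonyl. C2 is the methylene carbon of the allyl bromide. It bears Br1 and sits next to the vinyl group. In the product N7 carries four carbon groups and a formal positive charge, and Br1 is a bromide ion. Two bonds change. N7-C2 forms. C2-Br1 breaks. In kind, the step is a substitution of halide by a tertiary amine.

What should this cost? The forecaster reasoned that two neutral partners would have to pay for separating charge. It expected a late transition state, with C2-Br1 well stretched and N7-C2 fairly advanced. The forecaster reasoned that bromide should leave easily and that the vinyl neighbour should ease the displacement. The forecaster thought the three groups on N7 would cost some energy and would keep the forming bond a little long. The forecaster thought that the amide hydrogen might reach the departing bromine and lower the barrier. It expected the barrier to come from the balance of these effects.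

Now the geometry. In the calculation the reactant has a C2-Br1 length of 1.97 Å at the reactant end. The optimised saddle point shows 2.08 Å for N7-C2 and 2.51 Å for C2-Br1 at the transition state. For the forming bond, the guess of 2.08 Å for N7-C2 came out right to the printed digit. The forecast of 2.50 Å for C2-Br1 came out 0.01 Å too short. In the product I find N7-C2 of length 1.52 Å at the path's product end.

I want the bonding picture next. The charges and the Wiberg bond orders are those of GFN2-xTB. What are the bond orders at the saddle point? I find N7-C2 with a bond order of 0.30 in the transition state and C2-Br1 with a bond order of 0.49. Which partner gives up charge? The substrate has given up charge at the transition state, and the allyl bromide has taken up charge at the saddle point.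

Now the height of the step. The origin of energies and coordinates is OrbMol v2, which is a neural network potential. The zero is the partners' complex, with gas-phase electronic energy, if nothing else is said. The computation returns a barrier that comes to 25.1 kcal/mol. The blind guess of 18.0 kcal/mol for the barrier ended up 7.1 kcal/mol too low. A single initial conformer lies behind the barrier. The potential imitates ωB97M-V with def2-TZVPD.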